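Both reacting carbons of the alkyne `CC(C)(c1cc(F)cc(F)c1)[C:1]#[CH:7]` belong to its terminal triple bond. C7 is the end carbon and bears one hydrogen. C1 bears no hydrogen; its neighbour is a quaternary carbon that holds two methyl groups and a phenyl ring, and that ring carries two fluorine atoms, each meta to the quaternary carbon. The partner `C[S:9][OH:6]` has three heavy atoms: S9 carries a methyl group and O6, and O6 carries H6. Written out, the step is `CC(C)(c1cc(F)cc(F)c1)[C:1]#[CH:7].C[S:9][OH:6]>>CC(C)(c1cc(F)cc(F)c1)[C:1](=[CH2:7])[S@:9](C)=[O:6]`. The step drawn here, read from left to right, is a syn addition of a sulfenic acid to an alkyne over five centres, giving the vinyl sulfoxide. Two bonds form and one breaks: O6-H6 breaks, C7-H6 forms and C1-S9 forms, all in the same step as drawn. The sulfur thus ends up on the substituted carbon of the alkyne and the hydrogen from oxygen on the end carbon. In the product `CC(C)(c1cc(F)cc(F)c1)[C:1](=[CH2:7])[S@:9](C)=[O:6]`, C7-C1 is drawn as a double bond, where the alkyne has a triple bond, and the sulfur-oxygen bond, single in the acid, is drawn double. C1 now bears S9, the quaternary carbon and the double bond to C7, and C7 is a methylene end with the former H6 as its second hydrogen. S9 bears the methyl group, O6 and C1, and it is a stereocentre, drawn with one configuration. The geometries come from B3LYP-D3(BJ)/def2-SVP; the barriers, electronic energies in the gas phase, count from the separated molecules. Between B3LYP-D3(BJ)/def2-SVP and B3LYP-D3(BJ)/def2-TZVP this step's barrier moves by +2.5 kcal/mol: from 4.0 kcal/mol to 6.5 kcal/mol. Over 338 steps of the class, computed alike, that change has a median of +1.7 kcal/mol; its middle eight tenths run from +1.2 kcal/mol to +2.8 kcal/mol: this step lies inside that span. On a next step computed alike the B3LYP-D3(BJ)/def2-SVP barrier and the class's median together estimate the barrier that B3LYP-D3(BJ)/def2-TZVP would give, allowance 1.1 kcal/mol: among the steps counted the allowance covered eight of ten or more. With nothing added this step's barrier at B3LYP-D3(BJ)/def2-SVP lies 2.5 kcal/mol from the one at B3LYP-D3(BJ)/def2-TZVP; the class's median brings it to 5.7 kcal/mol, which is 0.8 kcal/mol off: within the allowance. This step is one of the 338 steps counted.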